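Student: How high is the barrier when `[H]/N=C\C` and `[H]/N=C(/C)N` exchange partners to give `[H]/N=C(C)\C(C)=N\[H]` and ammonia, and what does the saddle point look like?

Let me take this in two movements, and begin with somebody who had to answer your question blind. That forecaster could see the drawn structures, the list of bonds that change, and the method that was going to be applied. It could see no energy, no length and no bond order. The labelled reaction is `[H]/N=[CH:7]\C.[H]/N=[C:8](/C)[NH2:6]>>[H]/N=[C:8](C)\[C:7](C)=N\[H].[NH3:6]`. Read the labels slowly. In the one reactant C7 is the imine carbon, and it bears a methyl group and the hydrogen H7. In the other reactant C8 is doubly bonded to one nitrogen, carries a methyl group, and holds the amino nitrogen N6. In the products C8 and C7 are joined, and the former H7 sits on N6 in ammonia. Two bonds form, namely C8-C7 and N6-H7. Two bonds break, namely C7-H7 and C8-N6. The four reacting atoms make a ring of four at the transition state.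

Now the reasoning toward the barrier. The forecaster reasoned that a four-membered exchange between two closed-shell molecules should be electronically unfavourable. It thought that the hydrogen on C7 would be firmly bound and hardly acidic. The forecaster argued that the bond from C8 to N6 would be strengthened by conjugation within its molecule, and that this conjugation would have to be given up. Some relief was expected from the lone pair on N6, which could take up H7 as a proton. Further relief was expected from the pi system at C8, which could let C7 attack in the manner of an addition. The forecaster judged that exchanges of this kind with a carbon-bound hydrogen should have a high barrier, and it guessed a value in the middle of the range that it had in mind.

Then the geometry. The forecaster pictured H7 somewhat closer to N6 than to C7 in relative terms, and it guessed the distance to N6 accordingly. For the two carbons the forecaster reasoned that the small ring would keep them fairly close, though it expected the bond between them to be only partly made. With the hydrogen roughly in the middle of its transfer and the bond to N6 noticeably stretched, the forecaster concluded that the transition state would be central.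

The RGD1 data set reports no path followed from this saddle point at a DFT level; it assigned the saddle point to this reaction with a trained classifier. The saddle point and the energies are the set's: electronic energies at B3LYP-D3/TZVP in the gas phase, each side as the set optimised it, each molecule on its own. Ours, at B3LYP-D3(BJ)/def2-SVP on the set's geometries, are the bond orders (Wiberg, IAO basis) and the IAO charges.

Take the geometry of the ring before anything else, and in it the new carbon-carbon contact. The optimised saddle point has C8-C7 at 2.32 Å at the transition state. On that distance, the forecast of 2.00 Å for C8-C7 came out 0.32 Å too short. Next comes the hydrogen, where the same structure shows N6-H7 at 1.08 Å. The forecast of 1.30 Å for N6-H7 came out 0.22 Å too long. The two bonds that break complete the ring, with C7-H7 at 1.79 Å and C8-N6 at 1.59 Å.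

Lengths of different kinds of bond are awkward to set side by side, and here bond orders help. Each bond's share of its change is this: N6-H7 stands at 72% of its change in bond order, and C7-H7 stands at 82% of its change in bond order. For the two bonds at C8, C8-C7 stands at 27% of its change in bond order, and C8-N6 stands at 33% of its change in bond order. Across the carbon and hydrogen pairs, C7-H7 is further along than C8-C7 at the transition state, and at the transition state, C8-N6 is less advanced than N6-H7. For the ring as a whole, the four forming and breaking bonds have made 54% of their change in bond order on average at the transition state. As for where this places the saddle point between the two sides, the blind forecast that the transition state would be central holds: the transition state is central.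

That leaves your question about the energies. The two sides differ by a reaction energy of 2.3 kcal/mol. For the back reaction the data set has a reverse barrier of 73.8 kcal/mol above the separate products. In the forward direction the calculation finds a barrier above the separate reactants that comes to 76.1 kcal/mol. Concerning that height, the blind forecast of 80.0 kcal/mol for the barrier came out 3.9 kcal/mol too high.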